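`C[C:11]1=[C:8](C(F)(F)F)[C@@:10]2(C(F)(F)F)[C:5](=O)[O:3][C@@H:6]1[CH:7]=[CH:2]2`

The bonds to be broken, C10-C5 and C6-O3, and those to be made are read from the drawn step `C[C:11]1=[C:8](C(F)(F)F)[C@@:10]2(C(F)(F)F)[C:5](=O)[O:3][C@@H:6]1[CH:7]=[CH:2]2>>O=[C:5]=[O:3].C[c:11]1[cH:6][cH:7][cH:2][c:10](C(F)(F)F)[c:8]1C(F)(F)F`. The step drawn here, read from left to right, is a retro-Diels-Alder loss of carbon dioxide from the bicyclic adduct of a 2-pyrone and an alkyne.

The left side holds one molecule, `C[C:11]1=[C:8](C(F)(F)F)[C@:10]2(C(F)(F)F)[CH:2]=[CH:7][C@H:6]1[O:3][C:5]2=O`. C10 and C6 are its bridgehead atoms, and three bridges link them: C8 and C11, joined by a double bond; C2 and C7, also joined by a double bond; and a cyclic ester unit in which the carbonyl carbon C5 is bonded to C10 and the ring oxygen O3 to C6. C10 carries a trifluoromethyl group and no hydrogen, whereas C6 carries one hydrogen. C8 carries the second trifluoromethyl group and C11 a methyl group. C2 and C7 each carry one hydrogen.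

The right side holds two molecules. The first, `O=[C:5]=[O:3]`, is carbon dioxide, made up of C5, O3 and the carbonyl oxygen of the reactant. The second, `C[c:11]1[cH:6][cH:7][cH:2][c:10](C(F)(F)F)[c:8]1C(F)(F)F`, is a benzene ring made up of C11, C6, C7, C2, C10 and C8.

Every bond on the right side joins atoms that are already bonded on the left side. With C10-C5 and C6-O3 gone, O3-C5 rises to a double bond. C10-C2, C10-C8, C7-C6 and C6-C11, single on the left side, gain double-bond character in the benzene ring. C2-C7 and C8-C11, double on the left side, become bonds of that same ring.

A reaction energy is the difference between the separate, relaxed molecules of the two sides; the comparison is of electronic energies in the gas phase; one set of geometries, optimised at B3LYP-D3(BJ)/def2-SVP, serves both levels. From B3LYP/def2-SVP to B3LYP-D3(BJ)/def2-SVP this step's reaction energy goes from -53.0 kcal/mol to -46.6 kcal/mol, a shift of +6.4 kcal/mol. Over 367 counted steps of this class, the same change of level shifts the reaction energy by +5.7 kcal/mol in the median, by +5.4 kcal/mol to +6.4 kcal/mol in eight of ten; among those counted, this step lies at the upper end of that span. For a further step of this class, the reaction energy at B3LYP-D3(BJ)/def2-SVP is estimated as the one at B3LYP/def2-SVP plus 5.7 kcal/mol; the margin is 0.7 kcal/mol (how far the span above reaches from its median); that margin is on the change of level alone. Worked on this step, -53.0 kcal/mol plus 5.7 kcal/mol makes -47.3 kcal/mol; the value computed at B3LYP-D3(BJ)/def2-SVP is -46.6 kcal/mol; 0.7 kcal/mol apart, inside the margin.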